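I start with what is drawn. The reactant is `C[C@:8](c1ccccc1)([CH2:1][CH:6]=[CH2:4])[CH:3]=[CH2:2]`. C8 is a quaternary carbon. It carries a methyl group, a phenyl ring, the methylene C1 and the vinyl carbon C3. C1 is joined to C6, and C6 is doubly bonded to the terminal carbon C4. C3 is doubly bonded to the terminal carbon C2. The product is `C/[C:8](c1ccccc1)=[CH:3]\[CH2:2][CH2:4][CH:6]=[CH2:1]`.

Now the bonds. C4-C2 forms between the two terminal carbons. C1-C8 breaks at the quaternary carbon. C6-C1 rises to a double bond. C8-C3 rises to a double bond, and in the product it sits next to the phenyl ring. C4-C6 drops to a single bond. C3-C2 drops to a single bond. The six reacting atoms form a ring in the transition state, and its shape is a boat.

What would one expect from the structures alone? The forecaster reasoned that the product alkene would be conjugated with the phenyl ring. It reasoned that this driving force should pull the transition state toward the reactant side. The forecaster argued that the phenyl and methyl groups on C8 should stabilize radical-like character there as the old bond lengthens. Breaking was therefore expected to run ahead of forming. The forecaster still pictured a single passage, and it expected no intermediate. For the height, the forecaster thought that the boat shape would add a penalty to an ordinary barrier of this reaction type. It thought that the stabilization at C8 would give some of that back.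

I need conventions now. For the energies, the level is B3LYP-D3(BJ)/def2-SVP in the gas phase and the energies are given in electronic energy, unless something else is named; a barrier is counted from the minimum at the reactant end of the path. For the bonds, by bond order is meant the Wiberg bond order in the IAO basis, by charge the IAO charge.

I walk the path from the reactant end. I look at the two terminal carbons and at the quaternary carbon. The calculation gives this starting picture of the molecule: 3% into the stretch of the path in which the bonds change, the electronic energy at B3LYP-D3(BJ)/def2-SVP in the gas phase stands at 17.8 kcal/mol above the minimum at the reactant end of the path; C4-C2 is 2.78 Å long (bond order 0.02), C1-C8 is 1.73 Å long (0.85).

Next I want the top. Where does it lie? According to the calculation, the transition state comes at 50% of the stretch of the path in which the bonds change. On that position, the blind forecast that the transition state would be early does not hold: judged by how far the bond changes have come, the transition state is central.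

How high is it? The calculation gives a barrier of 34.7 kcal/mol in electronic energy above the minimum at the reactant end of the path at B3LYP-D3(BJ)/def2-SVP in the gas phase. On the same geometry the calculation gives a barrier of 44.4 kcal/mol in electronic energy above the minimum at the reactant end of the path at ωB97M-V/def2-TZVP//B3LYP-D3(BJ)/def2-SVP in the gas phase. On the height, the blind forecast of 34.0 kcal/mol for the barrier in electronic energy above the minimum at the reactant end of the path at B3LYP-D3(BJ)/def2-SVP in the gas phase came out 0.7 kcal/mol too low, which counts as a hit.

Which of the two sigma bonds is further along at the top? The calculation says that at the transition state, C1-C8 is further along than C4-C2. I check this against the whole stretch. For the old bond, C1-C8 is half changed at 40% of the stretch of the path in which the bonds change. For the new bond, C4-C2 is half changed at 62% of that stretch. On the sequence, the blind forecast that C1-C8 would change before C4-C2 along the path holds: along the path C1-C8 changes before C4-C2.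

Now the far side of the top. I look at the same two distances again. The calculation finds that 73% into the stretch of the path in which the bonds change, the electronic energy at B3LYP-D3(BJ)/def2-SVP in the gas phase stands at 27.9 kcal/mol above the minimum at the reactant end of the path; C4-C2 is 2.06 Å long (bond order 0.66), C1-C8 is 2.54 Å long (0.11).

One question is left. Does the path pause anywhere between the two bond changes? On the shape of the path, the blind forecast that the path would run in one stage holds: along the path the bonds change in one stage.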